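`C[C:6](C)=[N+:4]=[N-:2].C[CH:3]=[S:5]`

One change, and it sits on C3: a methyl group in `CC=S`, a hydrogen in `C=S`. The other partner is `CC(C)=[N+]=[N-]` in both reactions. The methyl member, as drawn: `C[C:6](C)=[N+:4]=[N-:2].C[CH:3]=[S:5]>>C[C:6]1(C)[N:4]=[N:2][C@@H:3](C)[S:5]1`. The hydrogen member, as drawn: `C[C:6](C)=[N+:4]=[N-:2].[CH2:3]=[S:5]>>C[C:6]1(C)[N:4]=[N:2][CH2:3][S:5]1`. Reading the drawings, C6-S5 and N2-C3 form, and a five-membered ring closes through C6, N4, N2, C3 and S5. S5-C3 and C6-N4 each drop to a single bond. The group under study therefore stands directly on a reacting atom: C3 gains a bond to N2 and keeps its bond to S5 as a single one.

Questions for later me: what does the methyl group on C3 do to the barrier? How far have the two new bonds come at the transition state? Where does the charge go on the carbon-sulfur unit?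

Barrier first. Here the level is ωB97M-V/def2-TZVP//B3LYP-D3(BJ)/def2-SVP in the gas phase, energies are told in electronic energy and a barrier is measured from the separated molecules, save where something else is named. In the calculation, going from the hydrogen member to the methyl member raises the barrier in electronic energy above the separated molecules at ωB97M-V/def2-TZVP//B3LYP-D3(BJ)/def2-SVP in the gas phase by 3.2 kcal/mol, from -5.6 kcal/mol to -2.4 kcal/mol.

On to the transition states, where the reacting atoms form a ring of five atoms in each member. Bond orders are Wiberg bond orders in the IAO basis and charges are IAO charges, at B3LYP-D3(BJ)/def2-SVP. Start with N2-C3, the new bond on the carbon that carries the group, and set C6-S5 beside it. At the transition state of the methyl member, N2-C3 and C6-S5 are about equally far along, and C6-S5 and N2-C3 are about equally far along at the transition state of the hydrogen member. How far along is the pair of new bonds in each member? Computed, the mean share of their change in bond order that the two forming bonds have made at the transition state of the methyl member, 25%, is larger than that at the transition state of the hydrogen member, 19%. Placing the saddle point on the path, the transition state is early in both members.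

Now the charge on the carbon with the changed group. The charge on C3 at the transition state of the hydrogen member, -0.39 e, is more negative than that at the transition state of the methyl member, -0.22 e. At the sulfur end of the same unit, the charge on S5 at the transition state of the hydrogen member, -0.10 e, is more positive than that at the transition state of the methyl member, -0.14 e. For the remaining atoms and the evenness of the bonds, the two members are about the same in the charge on C6, the charge on N2 and the synchronicity, all at the transition state.

Where does each step end? Here the reaction energy in electronic energy between the separate, relaxed molecules of the two sides at ωB97M-V/def2-TZVP//B3LYP-D3(BJ)/def2-SVP in the gas phase for the methyl member, -42.5 kcal/mol, is higher than that for the hydrogen member, -45.7 kcal/mol. A second pair of barriers belongs in these notes as well: the barrier in electronic energy above the separated molecules at B3LYP-D3(BJ)/def2-SVP in the gas phase for the hydrogen member, -8.4 kcal/mol, is lower than that for the methyl member, -5.2 kcal/mol.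

Does the charge on S5 at the transition state go with the barrier in this pair?

In this pair the lower barrier in electronic energy above the separated molecules at ωB97M-V/def2-TZVP//B3LYP-D3(BJ)/def2-SVP in the gas phase goes with the less negative charge on S5 at the transition state.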